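`CC/[CH:2]=[CH:8]/[CH2:6][O:3][C:9](OC)=[CH2:7]`

Six atoms carry every change of this step: C7, C9, O3, C6, C8 and C2. In the reactant `CC/[CH:2]=[CH:8]/[CH2:6][O:3][C:9](OC)=[CH2:7]` they lie along one open chain, with the methylene end C7 doubly bonded to C9, C9 bound to O3 and to a methoxy group, O3 bound to the methylene carbon C6, and C6 attached to the double bond of C8 and C2, where C2 also bears an ethyl group. In the product `CC[C@@H:2]([CH2:7][C:9](OC)=[O:3])[CH:8]=[CH2:6]` the connectivity has moved round. C7-C2 forms and O3-C6 breaks. C9-O3 rises to a double bond, that of the new ester carbonyl, and C6-C8 rises to a double bond, the terminal vinyl group. C7-C9 drops to a single bond, and C8-C2 drops to a single bond. C2 becomes a stereocentre that holds the ethyl group, the vinyl group and the methylene carbon C7.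

At the saddle point the reacting atoms form a ring of six atoms, and its shape in the optimised structure is a boat. That saddle point and the minima on both sides of it were located once, at B3LYP-D3(BJ)/def2-SVP in the gas phase; the three further levels considered here are single points on those structures.

Two questions are then open for this case. How high is the barrier at the level of the geometry? What does a change of level alone do to that number? The convention comes before any energy: the level is B3LYP-D3(BJ)/def2-SVP in the gas phase and the energies are given in electronic energy, unless something else is named; a barrier is counted from the reactant at its lowest located minimum.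

The shifts are taken in the order of the level names. With the other small basis set and the related functional, in electronic energy in the gas phase, the change from B3LYP-D3(BJ)/def2-SVP to B3LYP/6-31G(d)//B3LYP-D3(BJ)/def2-SVP moves the barrier, counted from the reactant at its lowest located minimum, by 0.9 kcal/mol, which counts as about the same. For the triple-zeta single point, in electronic energy in the gas phase, the change from B3LYP-D3(BJ)/def2-SVP to B3LYP-D3(BJ)/def2-TZVP//B3LYP-D3(BJ)/def2-SVP lowers the barrier, counted from the reactant at its lowest located minimum, by 1.5 kcal/mol. For the remaining level, in electronic energy in the gas phase, the change from B3LYP-D3(BJ)/def2-SVP to PBE0-D3(BJ)/def2-SVP//B3LYP-D3(BJ)/def2-SVP raises the barrier, counted from the reactant at its lowest located minimum, by 3.1 kcal/mol.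

These statements concern four levels and this one saddle point, and they carry no verdict on which number is the right one. In the same order of levels, the barrier in electronic energy above the reactant at its lowest located minimum in the gas phase, always with the saddle point and the minima on both sides as optimised at B3LYP-D3(BJ)/def2-SVP, comes to 22.0 kcal/mol at B3LYP-D3(BJ)/def2-SVP, 22.9 kcal/mol at B3LYP/6-31G(d), 20.5 kcal/mol at B3LYP-D3(BJ)/def2-TZVP and 25.0 kcal/mol at PBE0-D3(BJ)/def2-SVP.

The reaction energies form a separate matter. The geometry's own level yields a reaction energy of -33.6 kcal/mol in electronic energy between the separate, relaxed molecules of the two sides at B3LYP-D3(BJ)/def2-SVP in the gas phase. The first single point has a reaction energy of -33.6 kcal/mol in electronic energy between the separate, relaxed molecules of the two sides at B3LYP/6-31G(d)//B3LYP-D3(BJ)/def2-SVP in the gas phase. The triple-zeta single point comes to a reaction energy of -33.5 kcal/mol in electronic energy between the separate, relaxed molecules of the two sides at B3LYP-D3(BJ)/def2-TZVP//B3LYP-D3(BJ)/def2-SVP in the gas phase. For the remaining level the calculation finds a reaction energy of -35.1 kcal/mol in electronic energy between the separate, relaxed molecules of the two sides at PBE0-D3(BJ)/def2-SVP//B3LYP-D3(BJ)/def2-SVP in the gas phase.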